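The three-atom unit `[CH:4]#[N+:1][CH2-:5]` ends in a methine carbon C4, bound to the central nitrogen N1 by a triple bond as drawn, and in a methylene carbon C5, which carries the formal negative charge while N1 carries the positive one. The ring molecule `CC(C)O[C:6]1=[CH:9]CCC1` is a cyclopentene. Its double bond joins C6, which bears the isopropoxy group, to C9, which bears one hydrogen.

Two carbon ends can meet two alkene carbons in two pairings. On path 2, drawn as `[CH:4]#[N+:1][CH2-:5].CC(C)O[C:6]1=[CH:9]CCC1>>CC(C)O[C@@:6]12CCC[C@@H:9]1[CH:4]=[N:1][CH2:5]2`, C4-C9 and C5-C6 form. On path 1, drawn as `[CH:4]#[N+:1][CH2-:5].CC(C)O[C:6]1=[CH:9]CCC1>>CC(C)O[C@:6]12CCC[C@H:9]1[CH2:5][N:1]=[CH:4]2`, C4-C6 and C5-C9 form. In each case C6-C9 drops to a single bond, and the nitrogen is doubly bound to C4 in the product. C6 becomes a quaternary carbon on either path: it receives the methylene C5 on path 2 and the methine C4 on path 1.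

The forecaster reasoned that the alkoxy group would push density onto C9 and make C9 the nucleophilic end of the alkene. That would leave C6 as the carbon with the greatest empty-orbital weight. The forecaster pictured the three-atom unit as bent and carbene-like at C4, with the low-lying empty orbital there. The forecaster then took C5 for the nucleophilic, carbanion-like end, probably mistakenly, since in a bent nitrile ylide such as this the nucleophilic end is usually the methine carbon C4. On the forecaster's premise, matching nucleophile to electrophile would pair C9 with C4 and C5 with C6, the pairing of path 2. The forecaster argued that path 1 would mismatch both pairings. The forecaster thought that the isopropyl group near C6 would penalise the path bringing the methine end to that carbon. The forecaster expected that path 2 would have the lower barrier and that a clear gap would separate it from path 1.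

Here the level is ωB97M-V/def2-TZVP//B3LYP-D3(BJ)/def2-SVP in the gas phase, energies are told in electronic energy and a barrier is measured from the separated molecules, save where something else is named. On the ranking of the two barriers, the blind forecast that path 2 would have the lower barrier does not hold: the barrier in electronic energy above the separated molecules at ωB97M-V/def2-TZVP//B3LYP-D3(BJ)/def2-SVP in the gas phase on path 1, 12.5 kcal/mol, is lower than that on path 2, 13.8 kcal/mol. The blind forecast of 5.0 kcal/mol for the gap by which path 2 would lie below the other, both barriers taken in electronic energy above the separated molecules at ωB97M-V/def2-TZVP//B3LYP-D3(BJ)/def2-SVP in the gas phase, came out 6.3 kcal/mol too large.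

The transition states come next, with the new bonds in view. By bond order is meant the Wiberg bond order in the IAO basis, at B3LYP-D3(BJ)/def2-SVP. Taking the new bonds of path 2 singly, C4-C9 has made 27% of its change in bond order at the transition state of path 2, and C5-C6 has made 27% of its change in bond order. Read as a pair, C5-C6 and C4-C9 are about equally far along at the transition state of path 2. Path 1 joins the ends the other way: C4-C6 has made 23% of its change in bond order at the transition state of path 1, and C5-C9 has made 28% of its change in bond order. For this pair of bonds, at the transition state of path 1, C5-C9 and C4-C6 are about equally far along.

With both transition states described, the two paths can be set side by side. Path 1 is favoured over path 2, of the paths computed, and the barrier in electronic energy above the separated molecules at ωB97M-V/def2-TZVP//B3LYP-D3(BJ)/def2-SVP in the gas phase of path 2 lies 1.3 kcal/mol above that of path 1.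

How far have the new bonds come on each path? The mean share of their change in bond order that the two forming bonds have made at the transition state of path 1, 26%, and that at the transition state of path 2, 27%, are about the same, and the transition state is early in both paths. How evenly do the two bonds of a path develop? The synchronicity at the transition state of path 1, 0.90, is smaller than that at the transition state of path 2, 0.99. And the products? The reaction energy in electronic energy between the separate, relaxed molecules of the two sides at ωB97M-V/def2-TZVP//B3LYP-D3(BJ)/def2-SVP in the gas phase on path 1, -72.6 kcal/mol, and that on path 2, -72.2 kcal/mol, are about the same. A second pair of barriers comes from the geometry optimisation itself: the barrier in electronic energy above the separated molecules at B3LYP-D3(BJ)/def2-SVP in the gas phase on path 2, 10.6 kcal/mol, is higher than that on path 1, 9.5 kcal/mol.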